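On both sides of this step the methyl ester stays on the seven-membered ring, the methyl group stays on the amine nitrogen, and the aromatic ring stays on the metal. Here are the partners, an azulene aldehyde carrying a methyl ester and a ruthenium hydride complex: `COC(=O)c1ccc2ccc([CH:5]=[O:2])c-2cc1.[RuH:1]<-1<-2<-3<-4<-5<-6(<-[cH]7[cH]5[cH]1[cH]2[cH]3[cH]74)[O]CC[NH:6]6C>>COC(=O)c1ccc2ccc([CH2:5][OH:2])c-2cc1.[Ru:1]1<-2<-3<-4<-5<-6(<-[cH]7[cH]6[cH]2[cH]5[cH]4[cH]73)[O]CC[N:6]1C`

Both geometries and energies come from a neural network potential named OrbMol v2. What sits on the metal? At the start Ru1 bears benzene and an amino alkoxide. Now find the hydride H1 on Ru1, H6 on N6, and the aldehyde carbon C5 with its O2 on the five-membered ring. What becomes of them? The step is the reduction of a carbonyl group by a ruthenium hydride and the amine bound beside it. As the drawing has it, C5-H1 and O2-H6 form while Ru1-H1 and N6-H6 break. At the start and at the end the two drawn molecules lie together as one complex.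

The forecaster saw the structures, the type of step, the method and a remark on the start, but no number. The forecaster reasoned that the strongly donating alkoxide arm and amine, with the benzene ring keeping the metal saturated, left H1 on an electron-rich centre ready to push. It judged H6 on N6 acidic enough to hydrogen-bond to O2, anchoring the carbonyl in a pre-organised complex whose low starting energy kept the barrier from being negligible. It reasoned further that the electron-rich five-membered ring donated into the carbonyl and weakened C5 as an electrophile, that the remote ester offset this only in part, and that lost conjugation raised barrier and reaction energy somewhat, while a little dispersion contact with the benzene ligand softened the saddle point. It expected a concerted, asynchronous transfer in which the hydride moved first and H6 completed its move after the saddle point. It judged the barrier modest and expected a slightly uphill finish, as nitrogen donation helped the amido metal but the hydride bond and the conjugation were gone. The forecaster therefore placed the saddle point slightly late for the hydride, with Ru1-H1 only modestly stretched.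

Turn now to what the calculation found. OrbMol v2 was fitted to ωB97M-V/def2-TZVPD; a small network trained at that level on similar steps corrected the electronic energies. Here come the energies. The zero is the starting form, in gas-phase electronic energy. The path takes a climb of 18.5 kcal/mol to the saddle point. One conformer and arrangement of the partners was followed, and a lower one may exist. The second minimum sits 4.4 kcal/mol above the first. The profile also holds a return barrier of 14.1 kcal/mol. How did the forecast fare on energy? The forecast of 9.0 kcal/mol for the barrier came out 9.5 kcal/mol too low. The guess for the end minus the start, 3.0 kcal/mol, turned out 1.4 kcal/mol too low. Zero-point energy is missing from the electronic energies, and a hydrogen moves in this step.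

What does the top look like? At the saddle point the hydride lies nearer to carbon than to the metal but still bridges both, and the proton is on the move. At the top C5-H1 comes to 1.20 Å, and at the top Ru1-H1 measures 1.99 Å. And how did the forecast fare on the hydride? On C5-H1 at the saddle point the forecaster said 1.55 Å, which is 0.35 Å too long. The guess of 1.72 Å for Ru1-H1 at the transition state was 0.27 Å too short. The angle Ru1-H1-C5 is 147° at the top. And the proton H6? At the top N6-H6 stands at 1.17 Å, and O2-H6 measures 1.34 Å at the top. The angle N6-H6-O2 measures 170° at the top. O2-C5 is 1.33 Å at the top. Ru1-N6 is 2.10 Å at the top. In the arrangement computed, the aromatic ring on C5 faces the ring ligand of Ru1. No bond lengths are given for the start and the end, as too few were checked. A stop on the way, at an ion pair in which only the hydride has moved, is not ruled out by this method, and it would mean a second saddle point. Just this step of the cycle was computed.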